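`[BH3-:6][NH3+:7].C[C:8](C)=[N:1]c1c(F)c(F)c(F)c(F)c1F>>[BH2:6][NH2:7].C[CH:8](C)[NH:1]c1c(F)c(F)c(F)c(F)c1F`

`[BH3-:6][NH3+:7].C[C:8](C)=[N:1]c1cc(F)cc(F)c1>>[BH2:6][NH2:7].C[CH:8](C)[NH:1]c1cc(F)cc(F)c1`

Taken from left to right as drawn, each of the two reactions is a transfer of two hydrogens from an amine borane to an imine.

Same in both the pentafluorophenyl member and the 3,5-difluorophenyl member: the left-hand side holds the amine borane, with B6 bonded to N7, a formal minus charge on B6 and a formal plus charge on N7. Beside it stands the imine, with C8 double-bonded to N1 and two methyl groups on C8. The right-hand side also holds two molecules. One has B6 bonded to N7, with two hydrogens on each of these atoms and both formal charges gone. The other is the amine.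

Bonds the right-hand side has and the left-hand side lacks: H7-N1 and H6-C8. Bonds that are gone: H7-N7 and B6-H6. C8-N1 drops to a single bond.

The one group that is changed is the aryl ring on N1. In the pentafluorophenyl member, fluorine stands on all five ring carbons that are free of N1. In the 3,5-difluorophenyl member, fluorine stands on the two ring carbons meta to N1, and hydrogen on the other three. On both sides of each reaction, the ring is bonded directly to N1 through one ring carbon, so the group sits on an atom whose bonds change, and N1 alone separates it from C8. The fluorine atoms stand on ring carbons, none of which is an atom whose bonds change.

Only the level changes; the reaction energies stay electronic and in the gas phase; reactants and products keep the structures optimised at B3LYP-D3(BJ)/def2-SVP, at whichever level their energy is computed; lower means more negative or less positive, and a lower member is named only where the two differ by more than 1.0 kcal/mol; a reaction energy is, for both members, the difference between the separate, relaxed molecules of the two sides, left-hand side subtracted from right-hand side.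

For the reaction energy at B3LYP/def2-SVP the calculation returns -28.6 kcal/mol for the pentafluorophenyl member and -29.7 kcal/mol for the 3,5-difluorophenyl member; the two differ by 1.1 kcal/mol, with the 3,5-difluorophenyl member the lower.

At B3LYP-D3(BJ)/def2-SVP the pentafluorophenyl member shows a reaction energy of -28.9 kcal/mol, the 3,5-difluorophenyl member one of -30.0 kcal/mol; the 3,5-difluorophenyl member's reaction energy is the lower of the two, by 1.1 kcal/mol.

Subtracting the pentafluorophenyl member's reaction energy from the 3,5-difluorophenyl member's gives the energy of a formal exchange: the 3,5-difluorophenyl member's reaction forwards, the pentafluorophenyl member's backwards.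

The shifts from B3LYP/def2-SVP to B3LYP-D3(BJ)/def2-SVP are -0.3 kcal/mol (the pentafluorophenyl member) and -0.3 kcal/mol (the 3,5-difluorophenyl member): the difference stays at -1.1 kcal/mol, the same to the tenth.

In this class, where 152 pairs of 126 reactions are counted, a pair's difference changes by a median of 0.2 kcal/mol, against 0.3 kcal/mol for a reaction energy alone, both as sizes; in eight pairs out of ten the change is 0.7 kcal/mol or less; ranking is possible at B3LYP/def2-SVP for 98 pairs: at B3LYP-D3(BJ)/def2-SVP the ranking comes out the same in 90, opposite in none, too close to call in 8; this pair was itself counted for the class.

For a pair of the class that was not counted, estimate the difference at B3LYP-D3(BJ)/def2-SVP by the one at B3LYP/def2-SVP; eight times out of ten the two lie within 0.7 kcal/mol; of the 98 ranked pairs the ranking survives in 90; single reaction energies are shifted more, but less than twice as much: 0.3 kcal/mol against 0.2 kcal/mol in the median; whether either level is right in itself, these counts do not say.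

In this pair the difference is the same to the tenth at both settings, within the rule's 0.7 kcal/mol; the ranking is the same both times: the 3,5-difluorophenyl member lies lower at B3LYP/def2-SVP and at B3LYP-D3(BJ)/def2-SVP.

How often such an estimate holds was counted on some computed cases of the class; for further cases it may hold less often.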